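`C[C@H:1]1[C:8](=[O:3])[CH2:7][CH:6]=[C:9]1C(F)(F)F>>C/[CH:1]=[C:9](/C(F)(F)F)[CH:6]=[CH2:7].[C-:8]#[O+:3]`

`C[C@@H:1]1[C:8](=[O:3])[CH2:7][CH:6]=[C:9]1c1ccccc1F>>C/[CH:1]=[C:9](/c1ccccc1F)[CH:6]=[CH2:7].[C-:8]#[O+:3]`

Each of the two reactions drawn here, read from left to right, is a cheletropic loss of carbon monoxide from a cyclic ketone to a diene.

In both members the reactant is a five-membered cyclic ketone whose ring runs C1, C8, C7, C6, C9 and back to C1. C8 is the carbonyl carbon and carries O3; C7 is a methylene; C6 and C9 share the ring's carbon-carbon double bond; C1 carries a methyl group and one hydrogen. Two bonds break, C1-C8 and C7-C8, the two ring bonds at the carbonyl carbon, and no bond forms between atoms that were apart. C8 and O3 leave as one unit. In the remaining four-carbon chain, C1-C9 rises to a double bond, C6-C7 rises to a double bond, and C9-C6 drops to a single bond. C8-O3, drawn double in the ketone, is drawn triple in the product. The one group that is changed sits on C9: a trifluoromethyl group in the trifluoromethyl member, and in the 2-fluorophenyl member a benzene ring bearing fluorine on the carbon adjacent to its point of attachment. C9 is an end of neither breaking bond; it stands next to C1, one end of C1-C8. The products are carbon monoxide and an open-chain diene, with the methyl group on C1 and the changed group on C9.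

Electronic energy and the level B3LYP-D3(BJ)/def2-SVP apply to every barrier here; a barrier means, for both members, the height above the reactant at its lowest located minimum; the energies in both media rest on the geometries optimised in the gas phase; which barrier is the lower is said only for gaps over 1.0 kcal/mol.

The trifluoromethyl member's barrier stands at 56.2 kcal/mol and the 2-fluorophenyl member's at 57.3 kcal/mol in the gas phase; between the two lies a gap of 1.1 kcal/mol, the trifluoromethyl member being the lower.

The trifluoromethyl member comes to a barrier of 57.2 kcal/mol in a conductor-like polarizable continuum model of toluene, the 2-fluorophenyl member to one of 58.4 kcal/mol; the gap is 1.2 kcal/mol, and the lower barrier is the trifluoromethyl member's.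

With the change of medium the trifluoromethyl member's barrier moves by +1.0 kcal/mol and the 2-fluorophenyl member's by +1.1 kcal/mol; with its sign, as the 2-fluorophenyl member's barrier less the trifluoromethyl member's, the gap reads +1.1 kcal/mol and then +1.2 kcal/mol: a move of 0.1 kcal/mol.

With 320 pairs of 264 reactions of this class counted, the sizes of the moves have these medians: 1.1 kcal/mol for a barrier, 0.1 kcal/mol for a gap; for eight of ten gaps the move is 0.3 kcal/mol or less; 131 of the pairs have a gap that is called in the gas phase: in the conductor-like model of toluene the order is kept in 122 of these, turned round in none and too close to call in 9; the count takes in this pair too.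

With a further pair of the class in view, the gap in the conductor-like model of toluene is usually found within 0.3 kcal/mol of the gap in the gas phase; the barriers themselves move at least twice as far: 1.1 kcal/mol in the median against 0.1 kcal/mol; none of these numbers says how accurate the continuum model is.

This pair's gap moves by 0.1 kcal/mol, within the allowance of 0.3 kcal/mol; the pair's order holds: the trifluoromethyl member has the lower barrier in the gas phase and in the conductor-like model of toluene.

How often such an estimate holds was counted on some computed cases of the class; for further cases it may hold less often.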